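Begin with me at the reactant end of the path, with the two molecules side by side on the board. The reaction as drawn is `c1ccc([C:1]#[N+:4][S-:3])cc1.c1coc([CH:7]=[CH2:5])n1>>c1ccc([C:1]2=[N:4][S:3][C@@H:7](c3ncco3)[CH2:5]2)cc1`. As drawn, from left to right, this step is a 1,3-dipolar cycloaddition of a nitrile sulfide to an alkene.

Take the left side one molecule at a time. In `c1ccc([C:1]#[N+:4][S-:3])cc1` a phenyl ring carries C1, C1 is triply bonded to N4, and N4 is bonded to S3. Where are the formal charges? N4 carries the plus and S3 the minus. In `c1coc([CH:7]=[CH2:5])n1` an oxazole ring carries C7, and C7 is double-bonded to C5, the methylene end.

Now turn to the right side, `c1ccc([C:1]2=[N:4][S:3][C@@H:7](c3ncco3)[CH2:5]2)cc1`. What is new there? A ring of five atoms. Walk round it with your finger: C1, N4, S3, C7, C5, and back to C1. Which bonds must form to close it? C1-C5 forms and S3-C7 forms. The phenyl ring stays on C1, and the oxazole ring stays on C7. C5-C7 drops to a single bond, and C1-N4, drawn triple on the left, is drawn double on the right. C7 now carries S3, C5, the oxazole ring and one hydrogen.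

Two conventions are worth fixing in your mind. Here the level is B3LYP-D3(BJ)/def2-SVP in the gas phase, energies are told in electronic energy and a barrier is measured from the complex of the two partners, save where something else is named. The bond orders are of Wiberg's kind, in the IAO basis.

You can now walk the path from the reactant end. Where does the transition state lie? 31% of the stretch of the path in which the bonds change lies before the transition state. Put your eye on C1-C5 and S3-C7 at that place: 31% of the way along the stretch of the path in which the bonds change, the electronic energy at B3LYP-D3(BJ)/def2-SVP in the gas phase lies 12.2 kcal/mol above the complex of the two partners; C1-C5 measures 2.22 Å (bond order 0.29), S3-C7 measures 2.87 Å (0.19).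

How high is the climb from the complex? The calculation has a barrier that comes to 12.2 kcal/mol in electronic energy above the complex of the two partners at B3LYP-D3(BJ)/def2-SVP in the gas phase. Beside it stands a barrier that comes to 14.8 kcal/mol in electronic energy above the complex of the two partners at ωB97M-V/def2-TZVP//B3LYP-D3(BJ)/def2-SVP in the gas phase.

How far have the two forming bonds come at the transition state? At the transition state the two forming bonds stand, on average, at 25% of their change in bond order; under 40% counts as early and over 60% as late, so it is early; the per cent of the stretch measures something else, the place on the way. Along the path the bonds change in one stage.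

Walk on now and return to C1-C5 and S3-C7: 97% of the way along the stretch of the path in which the bonds change, the electronic energy at B3LYP-D3(BJ)/def2-SVP in the gas phase lies 25.0 kcal/mol below the complex of the two partners; C1-C5 measures 1.54 Å (bond order 0.97), S3-C7 measures 2.11 Å (0.81). From the point at 97% of that stretch the energy has 6.3 kcal/mol yet to fall to the minimum at the product end of the path. The step comes out with a -31.3 kcal/mol reaction energy in electronic energy between the minima at the two ends of the path at B3LYP-D3(BJ)/def2-SVP in the gas phase. On the same geometries the more reliable ωB97M-V/def2-TZVP gives this step a reaction energy of -42.5 kcal/mol.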